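What is the barrier of the step `[CH3:7][OH:6].CC(C)(c1ccccc1F)[CH:1]=[O:4]>>[CH2:7]=[O:6].CC(C)(c1ccccc1F)[CH2:1][OH:4]` in two kinds of calculation, and what do I allow for on a next step of this class?

Two bonds have to form, H7-C1 and H6-O4, and two have to break, H7-C7 and O6-H6. As drawn, from left to right, this step is an uncatalysed transfer of two hydrogens from an alcohol to a carbonyl group.

Let us take the molecules one at a time. The alcohol is methanol, `[CH3:7][OH:6]`. Its carbon C7 carries three hydrogens, H7 among them, and its oxygen O6 carries H6. The carbonyl partner is the aldehyde `CC(C)([CH:1]=[O:4])c1ccccc1F`. Its carbonyl carbon C1 is double-bonded to O4, bears one hydrogen of its own, and is joined to a carbon that has no hydrogen on it. That neighbouring carbon carries two methyl groups and a benzene ring. The ring has six carbons, and fluorine stands on the ring carbon next to the one joined to the chain. None of the bonds in this substituent changes in the step. Both molecules are neutral, and the drawn structures carry no formal charge.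

H7 starts on a carbon and ends on a carbon; H6 starts on an oxygen and ends on an oxygen. Two carbon-oxygen bonds change their order as well: C7-O6 rises to a double bond, and C1-O4 drops to a single bond.

From the methanol comes formaldehyde, `C=O`. From the aldehyde comes `CC(C)([CH2:1][OH:4])c1ccccc1F`, a primary alcohol, where C1 now bears two hydrogens and O4 bears a hydrogen.

Barriers from the separated molecules, in electronic energy, in the gas phase, on geometries optimised at B3LYP-D3(BJ)/def2-SVP. The barrier of this step: 22.0 kcal/mol at B3LYP-D3(BJ)/def2-SVP; 30.9 kcal/mol at ωB97M-V/def2-TZVP; the move, +8.9 kcal/mol. For that change the class's median is +9.0 kcal/mol over 38 steps computed alike; eight of ten lie between +8.6 kcal/mol and +10.0 kcal/mol; this step lies inside that span. The barrier at B3LYP-D3(BJ)/def2-SVP with the class's median added came within 1.0 kcal/mol of the barrier at ωB97M-V/def2-TZVP in eight of ten or more of these steps: allow for as much on a next step of the class. Tried on this step: 31.0 kcal/mol expected, 30.9 kcal/mol found at ωB97M-V/def2-TZVP: off by 0.1 kcal/mol, inside the allowance.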